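Look at the starting ether `C/[CH:5]=[CH:9]\[CH2:7][O:1]/[CH:3]=[CH:8]/C1CCC1` and see what hangs on the reacting atoms. O1 sits between C7, a methylene carbon, and C3, one end of a double bond whose other end, C8, carries a cyclobutyl ring. On the allyl side C7 is joined to C9, and C9 is doubly bonded to C5, which carries a methyl group. Now look at the aldehyde `C[C@H:5]([CH:9]=[CH2:7])[C@H:8](C1CCC1)[CH:3]=[O:1]`. What must happen? C8-C5 forms, and O1-C7 breaks. Around them, C3-O1 rises to a double bond and C7-C9 rises to a double bond. C8-C3 drops to a single bond, and C9-C5 drops to a single bond. The six reacting atoms make a ring of six at the transition state, and on this path that ring is a boat.

What would you say with nothing but these drawings? The forecaster reasoned, mistakenly, that the methyl and cyclobutyl groups at the two termini would eclipse each other in the boat; with a Z double bond on the allyl side and an E enol ether, each would eclipse a hydrogen instead. It expected the supposed clash to add to the cost of the climb, so that the barrier should lie above that of an ordinary chair rearrangement of this kind. On timing, the forecaster argued that the oxygen would stabilise the fragment developing on its side, so that the ether bond should lengthen before the new carbon-carbon bond is made. The alkyl groups at both ends were expected to reinforce that. The forecaster pictured a transition state midway along the path. It also expected one pass over one transition state, with nothing intervening.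

Now walk the path with me. Two conventions come before the numbers: bond orders are Wiberg bond orders in the IAO basis, and what follows is electronic energy at B3LYP-D3(BJ)/def2-SVP in the gas phase wherever nothing else is named, with each barrier counted from the minimum at the reactant end of the path.

Keep your eye on the two bonds that are made and broken, on the way to the top: at 26% of the stretch of the path in which the bonds change the electronic energy at B3LYP-D3(BJ)/def2-SVP in the gas phase is 29.1 kcal/mol above the minimum at the reactant end of the path, with C8-C5 at 2.64 Å (bond order 0.13), O1-C7 at 1.88 Å (0.53). Where is the top itself? In the calculation the transition state comes at 40% of the stretch of the path in which the bonds change. How high is it? The saddle point stands for a barrier of 31.0 kcal/mol in electronic energy above the minimum at the reactant end of the path at B3LYP-D3(BJ)/def2-SVP in the gas phase. On the same geometry the second method returns a barrier of 37.7 kcal/mol in electronic energy above the minimum at the reactant end of the path at ωB97M-V/def2-TZVP//B3LYP-D3(BJ)/def2-SVP in the gas phase. As to the height, the blind forecast of 32.0 kcal/mol for the barrier in electronic energy above the minimum at the reactant end of the path at B3LYP-D3(BJ)/def2-SVP in the gas phase came out 1.0 kcal/mol too high, which counts as a hit. The blind forecast that the transition state would be central holds: judged by how far the bond changes have come, the transition state is central.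

Which of the two bonds moves on which part of the path? For the ether bond, O1-C7 is half changed at 30% of the stretch of the path in which the bonds change; for the new carbon-carbon bond, C8-C5 is half changed at 59% of that stretch. Concerning the sequence, the blind forecast that O1-C7 would change before C8-C5 along the path holds: along the path O1-C7 changes before C8-C5.

Beyond the saddle point, look at the same two distances once again, now on the aldehyde side: at 100% of the stretch of the path in which the bonds change the electronic energy at B3LYP-D3(BJ)/def2-SVP in the gas phase is 5.6 kcal/mol above the minimum at the reactant end of the path, with C8-C5 at 1.75 Å (bond order 0.86), O1-C7 at 2.57 Å (0.02). One question remains, the overall form of the path, and here the blind forecast that the path would run in one stage holds: the path runs in one stage.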